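Look at the two molecules with me before any energy comes in. The first is `CO[c:6]1[cH:4][cH:1]o[cH:2]1`, a five-membered ring with one oxygen atom, and it carries a methoxy group on C6. C6 stands between C2 and C4; C2 and C1 are the two ring carbons bonded to the ring oxygen. The second is `[O:5]=[CH:9]c1cccs1`: an aldehyde whose carbon C9 is bonded to a thiophene ring and whose oxygen is O5.

What has to happen to reach `COC1=C[C@@H]2O[C@H]1O[C@H]2c1cccs1`? Read it off the labelled reaction, `CO[c:6]1[cH:4][cH:1]o[cH:2]1.c1csc([CH:9]=[O:5])c1>>CO[C:6]1=[CH:4][C@@H:1]2O[C@H:2]1[O:5][C@H:9]2c1cccs1`. Two bonds form: C1-C9 is a new bond, and C2-O5 is a new bond. C9-O5 drops to a single bond. In the product C4-C6 is drawn double, still with the methoxy group on C6, and the old ring oxygen now bridges C1 and C2. Note which end meets which: the aldehyde oxygen goes to C2, the carbon next to the methoxy-bearing C6, and the aldehyde carbon with its thiophene ring goes to C1.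

At the saddle point the reacting atoms form a ring of six atoms, and the arrangement found is exo. Its geometry, and those of the minima on both sides, were optimised at B3LYP-D3(BJ)/def2-SVP; every other level below is a single point on those structures.

Now you can ask the questions. How high is the barrier? Does the product lie above or below the two starting molecules? And how does each number differ once another level is applied? One convention before the answers: what follows is electronic energy at B3LYP-D3(BJ)/def2-SVP in the gas phase wherever nothing else is named, with each barrier counted from the separated molecules.

At the geometry's own level the step has a barrier of 26.5 kcal/mol in electronic energy above the separated molecules at B3LYP-D3(BJ)/def2-SVP in the gas phase. The two sides are separated by a 5.3 kcal/mol reaction energy in electronic energy between the separate, relaxed molecules of the two sides at B3LYP-D3(BJ)/def2-SVP in the gas phase.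

Take next the level that bears the same functional name with a triple-zeta basis set. Here you find a barrier of 30.3 kcal/mol in electronic energy above the separated molecules at B3LYP-D3(BJ)/def2-TZVP//B3LYP-D3(BJ)/def2-SVP in the gas phase. As for the shift, set against B3LYP-D3(BJ)/def2-SVP, B3LYP-D3(BJ)/def2-TZVP//B3LYP-D3(BJ)/def2-SVP raises the barrier, counted from the separated molecules, by 3.8 kcal/mol, both in electronic energy in the gas phase. The reaction side comes out as a 9.4 kcal/mol reaction energy in electronic energy between the separate, relaxed molecules of the two sides at B3LYP-D3(BJ)/def2-TZVP//B3LYP-D3(BJ)/def2-SVP in the gas phase.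

What about the third level of that family? It yields a barrier of 32.6 kcal/mol in electronic energy above the separated molecules at B3LYP/6-31G(d)//B3LYP-D3(BJ)/def2-SVP in the gas phase, and set against B3LYP-D3(BJ)/def2-SVP, B3LYP/6-31G(d)//B3LYP-D3(BJ)/def2-SVP raises the barrier, counted from the separated molecules, by 6.1 kcal/mol, both in electronic energy in the gas phase. Alongside stands a 10.1 kcal/mol reaction energy in electronic energy between the separate, relaxed molecules of the two sides at B3LYP/6-31G(d)//B3LYP-D3(BJ)/def2-SVP in the gas phase.

Now a different name altogether. The single points return a barrier of 27.0 kcal/mol in electronic energy above the separated molecules at M06-2X/6-311+G(d,p)//B3LYP-D3(BJ)/def2-SVP in the gas phase. Against the starting level, set against B3LYP-D3(BJ)/def2-SVP, M06-2X/6-311+G(d,p)//B3LYP-D3(BJ)/def2-SVP moves the barrier, counted from the separated molecules, by 0.5 kcal/mol, which counts as about the same, both in electronic energy in the gas phase. For the two sides this means a 0.0 kcal/mol reaction energy in electronic energy between the separate, relaxed molecules of the two sides at M06-2X/6-311+G(d,p)//B3LYP-D3(BJ)/def2-SVP in the gas phase.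

One level remains, and with it comes a barrier of 27.3 kcal/mol in electronic energy above the separated molecules at ωB97M-V/def2-TZVP//B3LYP-D3(BJ)/def2-SVP in the gas phase. In the comparison, set against B3LYP-D3(BJ)/def2-SVP, ωB97M-V/def2-TZVP//B3LYP-D3(BJ)/def2-SVP moves the barrier, counted from the separated molecules, by 0.8 kcal/mol, which counts as about the same, both in electronic energy in the gas phase. And where does the product end up here? The computed answer is a -0.6 kcal/mol reaction energy in electronic energy between the separate, relaxed molecules of the two sides at ωB97M-V/def2-TZVP//B3LYP-D3(BJ)/def2-SVP in the gas phase.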